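What do the drawn structures say before any energy is known? In `CC(C)[C:8]#[N+:3][O-:5]` the carbon C8 carries an isopropyl group and is joined through N3 to the oxygen O5, which bears the formal negative charge. In `C[C:6](C=O)=[CH2:1]` the atom C1 is a plain methylene end, and C6 bears a methyl group and an aldehyde group. C8-C1 forms and O5-C6 forms, so the product `CC(C)[C:8]1=[N:3][O:5][C@:6](C)(C=O)[CH2:1]1` holds a ring of five atoms. In it C6 has four substituents other than hydrogen.

How high a climb would one expect from that? The forecaster reasoned that the aldehyde group next to the alkene should make it a better partner for the carbon end of the dipole. It reasoned that the groups on C8 and C6 and the s-cis arrangement of the enal should push the barrier up again. For the reaction energy, the forecaster argued that two pi bonds are traded for two sigma bonds, so the step should be strongly downhill. It thought that the quaternary carbon in the ring and the lost conjugation of the aldehyde would temper this.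

A barrier means nothing until its convention is fixed: what follows is electronic energy at ωB97M-V/def2-TZVP on geometries from B3LYP-D3(BJ)/def2-SVP in the gas phase wherever nothing else is named, with each barrier counted from the separated molecules. For this saddle point the calculation finds an 11.7 kcal/mol barrier in electronic energy above the separated molecules at ωB97M-V/def2-TZVP//B3LYP-D3(BJ)/def2-SVP in the gas phase. The blind forecast of 12.5 kcal/mol for the barrier in electronic energy above the separated molecules at ωB97M-V/def2-TZVP//B3LYP-D3(BJ)/def2-SVP in the gas phase lies 0.8 kcal/mol over the calculated value and counts as a hit. As for the other side of the step, the blind forecast of -41.0 kcal/mol for the reaction energy in electronic energy between the separate, relaxed molecules of the two sides at ωB97M-V/def2-TZVP//B3LYP-D3(BJ)/def2-SVP in the gas phase lies 6.0 kcal/mol over the calculated value.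

Which kind of energy is meant? Going from electronic energy to electronic energy with zero-point energy at B3LYP-D3(BJ)/def2-SVP in the gas phase moves the barrier, counted from the separated molecules, by 0.7 kcal/mol, which counts as about the same. The enthalpy of activation is the enthalpy of the saddle point minus that of the reactants, thermal terms included. Here it comes out as a 12.0 kcal/mol barrier in enthalpy above the separated molecules at ωB97M-V/def2-TZVP//B3LYP-D3(BJ)/def2-SVP in the gas phase. What does free energy do to the number? Going from electronic energy to free energy (harmonic, 1 atm) at B3LYP-D3(BJ)/def2-SVP in the gas phase raises the barrier, counted from the separated molecules, by 12.9 kcal/mol. With another treatment of the low modes, the same saddle point has a 25.4 kcal/mol barrier in free energy (low modes after Grimme, 1 atm) above the separated molecules at ωB97M-V/def2-TZVP//B3LYP-D3(BJ)/def2-SVP in the gas phase. With the standard state changed as well, one gets a 23.5 kcal/mol barrier in free energy (low modes after Grimme, 1 M) above the separated molecules at ωB97M-V/def2-TZVP//B3LYP-D3(BJ)/def2-SVP in the gas phase.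

What remains to ask is the level of theory: keeping the structures of the saddle point and of the minima on both sides as B3LYP-D3(BJ)/def2-SVP gave them, the barrier in electronic energy above the separated molecules in the gas phase is 6.1 kcal/mol at B3LYP-D3(BJ)/def2-SVP, 10.3 kcal/mol at M06-2X/6-31G(d), 6.3 kcal/mol at PBE0-D3(BJ)/def2-SVP, 9.3 kcal/mol at PBE0-D3(BJ)/def2-TZVP and 11.7 kcal/mol at ωB97M-V/def2-TZVP.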